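`CC(=O)/[CH:1]=[N+:4](/C)[O-:3].N#CC[CH:6]=[CH2:9]`

Let us draw the ring of five atoms in which everything happens: C1, N4, O3, C6, C9. Three of them come from one partner, `CC(=O)/[CH:1]=[N+:4](/C)[O-:3]`, where C1 carries the acetyl group and is drawn with a double bond to N4, N4 carries a methyl group and the formal positive charge, and O3 carries the formal negative charge. The other two come from `N#CC[CH:6]=[CH2:9]`, where C9 is the methylene end of the double bond and C6 is the carbon that bears the cyanomethyl group. The product is `CC(=O)[C@@H:1]1[N:4](C)[O:3][C@H:6](CC#N)[CH2:9]1`, a saturated ring with oxygen next to nitrogen.

Now we go round the ring and mark the bonds. C1-C9 forms. O3-C6 forms. C1-N4 drops to a single bond, and C9-C6 drops to a single bond as well. The formal charges on N4 and O3 are gone in the product. The calculated transition state has the exo shape, with the carbonyl of the acetyl group s-trans to the reacting C1-N4 double bond.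

What do we want to know? How many stages does the path have? Where on it does the transition state lie? How far have the two new bonds come there, and does one of them stand further along than the other? How high is the barrier? We write these on the side of the board and walk the path from the reactant end.

Two conventions, so that every number has a meaning. On the bonds, bond orders are Wiberg bond orders in the IAO basis. On the energies, unless something else is named, an energy here is an electronic energy at B3LYP-D3(BJ)/def2-SVP in the gas phase, and a barrier is counted from the complex of the two partners.

We begin with the overall shape, and the calculation finds that the path has a single stage. That leaves one saddle point to locate, and the transition state lies at 50% of the stretch of the path in which the bonds change.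

At that place we look at the two gaps across the ring, the one between C1 and C9 and the one between O3 and C6. 50% into the stretch of the path in which the bonds change, the electronic energy at B3LYP-D3(BJ)/def2-SVP in the gas phase stands at 13.9 kcal/mol above the complex of the two partners; C1-C9 is 2.16 Å long (bond order 0.39), O3-C6 is 2.09 Å long (0.35). How do the two new bonds compare there? By the computed bond orders, at the transition state, C1-C9 and O3-C6 are about equally far along. And how does the saddle point stand between the two ends? Here judged by how far the bond changes have come, the transition state is early.

We can also ask where along the stretch each new bond reaches the midpoint of its own change. For the carbon-carbon bond, C1-C9 is half changed at 57% of the stretch of the path in which the bonds change. For the carbon-oxygen bond, O3-C6 is half changed at 59% of that stretch.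

Now the height itself. The path's own level yields a barrier of 13.9 kcal/mol in electronic energy above the complex of the two partners at B3LYP-D3(BJ)/def2-SVP in the gas phase. On the same geometries, the second level returns a barrier of 16.4 kcal/mol in electronic energy above the complex of the two partners at ωB97M-V/def2-TZVP//B3LYP-D3(BJ)/def2-SVP in the gas phase.

What remains is the product end of the stretch. There we look again at the same two contacts, now as ring bonds, and at where the energy stands relative to the complex we started from. 99% into the stretch of the path in which the bonds change, the electronic energy at B3LYP-D3(BJ)/def2-SVP in the gas phase stands at 15.1 kcal/mol below the complex of the two partners; C1-C9 is 1.60 Å long (bond order 0.93), O3-C6 is 1.56 Å long (0.87).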